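Trust nothing that is left undrawn. Start at the reactant end of the path and read the reaction atom by atom: `Cl[B-:8](Cl)([CH2:1][CH:4]=[CH2:7])[N+:9](C1CC1)=[CH2:2]>>Cl[B:8](Cl)[N:9](C1CC1)[CH2:2][CH2:7][CH:4]=[CH2:1]`. On the left, B8 holds two chlorine atoms, N9 and a three-carbon chain that begins at C1. That chain runs C1, C4, C7, with its double bond between C4 and C7. N9 carries a ring of three carbon atoms and a double bond to C2, a methylene end. Boron bears the formal minus charge and N9 the formal plus. C7 and C2 are unconnected here. On the right, C7-C2 is a new bond and C1-B8 is lost. The drawing demands more: C4-C1 rises to a double bond, C7-C4 drops to a single bond, and N9-C2 drops to a single bond. B8 stays attached to N9, and both formal charges are gone.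

The step drawn here, read from left to right, is a transfer of the allyl group from boron to the imine carbon within the adduct of an allylborane with an imine, over a ring of six, giving an aminoborane.

Three things need checking: where the atoms stand, where the saddle point lies, and how high it is. Energies and bond orders enter now, and their terms come with them. The level is B3LYP-D3(BJ)/def2-SVP in the gas phase, the energies are given in electronic energy and a barrier is counted from the minimum at the reactant end of the path, unless something else is named. The bond orders are of Wiberg's kind, in the IAO basis and the charges are IAO charges.

Take the two drawn bonds near the start of the stretch: how far apart are C7 and C2, and what order does C1-B8 carry? 1% into the stretch of the path in which the bonds change, the electronic energy at B3LYP-D3(BJ)/def2-SVP in the gas phase stands at 2.7 kcal/mol above the minimum at the reactant end of the path; C7-C2 is 2.95 Å long (bond order 0.04), C1-B8 is 1.65 Å long (0.88).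

Now the saddle point, where B8, N9, C2, C7, C4 and C1 form a ring of six in a boat shape. Where along the stretch does the transition state lie? The transition state comes at 55% of the stretch of the path in which the bonds change. Early or late is judged here by the bond orders: on average the two forming and breaking bonds have come 45% of their way at the transition state (early under 40%, late over 60%), which makes it central; the place on the way, in per cent of the stretch, is a second measure. Along the path the bonds change in one stage.

How high is it? The calculation puts the climb at a barrier of 13.5 kcal/mol above the minimum at the reactant end of the path, in electronic energy at B3LYP-D3(BJ)/def2-SVP in the gas phase. Beside it stands a barrier of 17.0 kcal/mol above the minimum at the reactant end of the path, in electronic energy at ωB97M-V/def2-TZVP//B3LYP-D3(BJ)/def2-SVP in the gas phase.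

And beyond the transition state, how long are C7-C2 and C1-B8, and what order does each carry? 73% into the stretch of the path in which the bonds change, the electronic energy at B3LYP-D3(BJ)/def2-SVP in the gas phase stands at 4.6 kcal/mol above the minimum at the reactant end of the path; C7-C2 is 1.76 Å long (bond order 0.82), C1-B8 is 2.15 Å long (0.28).

From the point at 73% of that stretch the energy has 27.9 kcal/mol yet to fall to the minimum at the product end of the path. The computed step closes with a -23.3 kcal/mol reaction energy between the minima at the two ends of the path, in electronic energy at B3LYP-D3(BJ)/def2-SVP in the gas phase.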